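`FC(F)(F)OC[C:3]#[CH:9].Cl[B:4](Cl)[Cl:8]`

On the alkyne side, C9 is the terminal carbon and carries one hydrogen, while C3 carries a methylene group with the trifluoromethoxy group on it; on the other side, B4 carries three chlorines, one of them Cl8: `FC(F)(F)OC[C:3]#[CH:9].Cl[B:4](Cl)[Cl:8]>>FC(F)(F)OC/[C:3](=[CH:9]/[Cl:8])[B:4](Cl)Cl`. As drawn, from left to right, this step is a haloboration of an alkyne, boron and the halogen adding to one side over four centres. The alkyne is `[CH:9]#[C:3]COC(F)(F)F`, a propargyl ether, and its partner is boron trichloride, `Cl[B:4](Cl)[Cl:8]`. The product is `FC(F)(F)OC/[C:3](=[CH:9]/[Cl:8])[B:4](Cl)Cl`, an alkenyl dichloroborane. Two bonds form: C3-B4 puts boron on the internal alkyne carbon, and C9-Cl8 puts chlorine on the terminal one. One bond breaks: B4-Cl8, as Cl8 passes from B4 to C9. C3-C9 drops from a triple bond to a double bond. In the product, B4 is bonded to C3 and two chlorines, while C9 is bonded to Cl8 and its hydrogen. B4 and Cl8 stand cis across the new alkene, and the methylene group stands trans to Cl8. Barriers are heights above the separated molecules; barriers are told in electronic energy, at B3LYP-D3(BJ)/def2-SVP; every structure stays as optimised in the gas phase; a solvent model changes the energy alone. This step's barrier stands at 12.5 kcal/mol in the gas phase and at 10.4 kcal/mol in a conductor-like polarizable continuum model of acetonitrile; that makes a shift of -2.1 kcal/mol. In the class as counted, 56 steps, the shifts centre on a median of -3.3 kcal/mol, with eight of ten inside -5.6 kcal/mol to -1.0 kcal/mol; this step, itself counted, lies within that span. For a further step that belongs to this class, take 3.3 kcal/mol off the value in the gas phase, and the result estimates that step's barrier in the conductor-like model of acetonitrile, the margin being 2.3 kcal/mol, the farthest that the span runs from its median; what the margin covers is the shift's spread among the counted steps, not a model's error; with 2.3 kcal/mol of margin on 3.3 kcal/mol, eight cases of ten share the sign of the shift, while its size runs from -5.6 kcal/mol to -1.0 kcal/mol. For the step at hand, 12.5 kcal/mol less 3.3 kcal/mol gives 9.2 kcal/mol; in the conductor-like model of acetonitrile the calculation finds 10.4 kcal/mol, a distance of 1.2 kcal/mol, inside the margin; had nothing been taken off, 2.1 kcal/mol would lie between the two.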